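Which bonds have to be made and broken in `C[C:7](Cl)=[C:8]=O.CC(C)[CH:5]=[C:3]=O>>CC(C)[C@@H:5]1[C:8](=O)[C@@:7](C)(Cl)[C:3]1=O`, and what is the reaction energy of this step?

As drawn, from left to right, this step is a [2+2] cycloaddition of two ketenes to a cyclobutane-1,3-dione.

Two bonds have to be made: C7-C3, from the chlorine-bearing carbon of one molecule to the oxygen-bearing carbon of the other, and C8-C5, from the oxygen-bearing carbon of the first molecule to the isopropyl-bearing carbon of the second. No bond has to be broken outright. C7-C8 drops to a single bond, and C5-C3 drops to a single bond. The molecule that supplies C7 and C8 is `C[C:7](Cl)=[C:8]=O`: C7 carries a methyl group and a chlorine atom, and C8 carries an oxygen atom through a double bond. The molecule that supplies C5 and C3 is `CC(C)[CH:5]=[C:3]=O`: C5 carries an isopropyl group and a hydrogen atom, and C3 carries an oxygen atom through a double bond. The product `CC(C)[C@H:5]1[C:3](=O)[C@:7](C)(Cl)[C:8]1=O` holds a ring of four carbon atoms. In this ring, the ketone carbons C8 and C3 stand opposite each other, as do C7 and C5, and the drawing gives a defined configuration at both C7 and C5.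

The class is one in which two molecules become one; geometries, harmonic frequencies and energies are all computed at B3LYP-D3(BJ)/def2-SVP in the gas phase; both reaction energies are differences between the separate, relaxed molecules of the two sides, product side less reactant side; each species counts as an ideal gas at 1 atm, 298.15 K. The correction of this step is +16.8 kcal/mol: its reaction energy is -36.1 kcal/mol in electronic energy and -19.3 kcal/mol in free energy. Two molecules end as one, so free motion has turned into vibration: the entropy term alone comes to +14.4 kcal/mol; the rest of the correction, +2.4 kcal/mol, is zero-point energy and thermal enthalpy. Taking every class together, over 22,021 computed steps in which two molecules become one, none larger than 28 non-hydrogen atoms, +18.1 kcal/mol is the median correction, and from +16.1 kcal/mol to +19.7 kcal/mol lie four in five; so a step of no known class is estimated by its electronic reaction energy plus 18.1 kcal/mol, with 2.0 kcal/mol as the margin. That margin comes from the classes counted, most of them cycloadditions, and does not hold for every class: many steps that join two molecules add only about 15 kcal/mol. Narrowed to this class (52 counted steps) the median correction is +16.6 kcal/mol and four in five fall between +15.8 kcal/mol and +17.3 kcal/mol; this step's own correction lies inside that range. The class's rule gives a further step's reaction energy in free energy as its electronic reaction energy plus 16.6 kcal/mol, give or take 0.8 kcal/mol, as far as that range reaches from the median; the two margins come from how far the corrections scatter; the error of the level itself is in neither. For this step the count of molecules alone leads to -18.0 kcal/mol, the calculation to -19.3 kcal/mol: a gap of 1.3 kcal/mol, inside the count's margin of 2.0 kcal/mol. By the class's median, -36.1 kcal/mol plus 16.6 kcal/mol, the estimate for this step is -19.5 kcal/mol: a gap of 0.2 kcal/mol to the computed -19.3 kcal/mol, inside the class's margin of 0.8 kcal/mol; on this step the class's rule is the closer of the two.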